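`C/[CH:4]=[C:8](C)\[C:6](O)=[CH:9]/C`

Question: what does replacing the methyl group on C4 by an amino group do to the barrier of this four-carbon ring closure, and what do the two transition states show?

The methyl member is `C/[CH:4]=[C:8](C)\[C:6](O)=[CH:9]/C>>C[CH:4]1[C:8](C)=[C:6](O)[CH:9]1C` and the amino member is `C[C:8](=[CH:4]/N)/[C:6](O)=[CH:9]\C>>C[C:8]1=[C:6](O)[C@H:9](C)[C@H:4]1N`. In each reactant the chain C4, C8, C6, C9 holds two double bonds joined by the single bond C6-C8. C8 bears a methyl group, C6 bears the hydroxyl group, and C9 bears a methyl group and a hydrogen. The group that varies sits on C4, one of the two atoms that gain a bond. In the product C4 and C9 are bonded, and the reacting atoms make a ring of four. C6-C9 drops to a single bond, C8-C4 drops to a single bond, and C6-C8 rises to a double bond. The hydroxyl group stays on C6 and is common to both members.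

From the structures alone, the forecaster reasoned that the lone pair of the amino group would stabilise the open reactant beyond what a methyl group could do. It reasoned that this alone would argue against the amino member. The forecaster judged that a lone pair on a ring-closing terminus would interact with the reorganising four-carbon array at the transition state, and that this help would outweigh the stabilisation of the reactant. The methyl group was expected to offer only weak help at the transition state. The forecaster concluded that the amino member would have the lower barrier, by a moderate margin.

To test this, energies are needed, and here the level is B3LYP-D3/TZVP in the gas phase and the energies are given in electronic energy, unless something else is named; a barrier is counted from the reactant as the data set optimised it on its own. The energies are the RGD1 data set's own, at B3LYP-D3/TZVP; the set assigned each saddle point to its reaction with a trained classifier and reports no path followed from any of them at a DFT level; bond orders and charges are ours, at B3LYP-D3(BJ)/def2-SVP on the data set's geometries.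

For the two barriers the calculation gives a plain difference: the barrier in electronic energy at B3LYP-D3/TZVP in the gas phase (above the reactant as the data set optimised it on its own) of the amino member lies 5.6 kcal/mol above that of the methyl member. On which member closes over which barrier: the blind forecast that the amino member would have the lower barrier does not hold: the barrier in electronic energy at B3LYP-D3/TZVP in the gas phase (above the reactant as the data set optimised it on its own) for the methyl member, 48.8 kcal/mol, is lower than that for the amino member, 54.4 kcal/mol. On the size of the gap: the blind forecast of 4.0 kcal/mol for the gap by which the amino member would lie below the other, both barriers taken in electronic energy at B3LYP-D3/TZVP in the gas phase (above the reactant as the data set optimised it on its own), came out 9.6 kcal/mol too large.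

The changed group stands on C4. The bond to ask about next is the new one between C4 and C9. For its length the calculation finds that C9-C4 at the transition state of the methyl member, 2.25 Å, and C4-C9 at the transition state of the amino member, 2.27 Å, are about the same. On where the saddle point stands between the two sides, the transition state is central in both members.

What remains is the product side, where the group on C4 sits on a ring carbon with four single bonds. The calculation finds that the reaction energy in electronic energy at B3LYP-D3/TZVP in the gas phase (between the molecules of the two sides, each as the data set optimised it on its own) for the amino member, 12.0 kcal/mol, is higher than that for the methyl member, 7.6 kcal/mol.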